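`Br[C:5]([CH:3]=[CH2:6])=[CH2:7].COC(=O)[CH:1]=[O:9]`

I start with what is drawn. The diene `[CH2:6]=[CH:3][C:5](=[CH2:7])Br` carries bromine on C5, and its two ends are C6 and C7. The partner is an aldehyde, with C1 bonded to O9. In one member it is `COC(=O)[CH:1]=[O:9]`, with a methoxycarbonyl group on C1. In the other it is `[O:9]=[CH:1]C1CC1`, with a cyclopropyl group on C1. That is the one change. It sits directly on an atom that gains a bond. The diene stays the same in both members, bromine included.

Now the bonds. Two bonds form: C6-C1 and C7-O9. C1-O9 drops to a single bond. C6-C3 and C5-C7 drop to single bonds as well, and C3-C5 rises to a double bond. I walk round the new ring: C1, C6, C3, C5, C7, O9. That makes six atoms.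

The forecaster reasoned that a carbonyl group would need electron flow from the diene into its empty orbital. It reasoned that the ester group would pull density out of the carbonyl and lower that orbital. It thought that the cyclopropyl group would do the opposite. The forecaster expected the methoxycarbonyl member to have the lower barrier. The forecaster guessed a figure for the gap between the two barriers.

What follows is electronic energy at ωB97M-V/def2-TZVP on geometries from B3LYP-D3(BJ)/def2-SVP in the gas phase wherever nothing else is named, with each barrier counted from the separated molecules. The blind forecast that the methoxycarbonyl member would have the lower barrier holds: the barrier in electronic energy above the separated molecules at ωB97M-V/def2-TZVP//B3LYP-D3(BJ)/def2-SVP in the gas phase for the cyclopropyl member, 29.3 kcal/mol, is higher than that for the methoxycarbonyl member, 19.2 kcal/mol. On the size of the gap, the blind forecast of 7.0 kcal/mol for the gap by which the methoxycarbonyl member would lie below the other, both barriers taken in electronic energy above the separated molecules at ωB97M-V/def2-TZVP//B3LYP-D3(BJ)/def2-SVP in the gas phase, came out 3.1 kcal/mol too small. I fix the difference before going on: the barrier in electronic energy above the separated molecules at ωB97M-V/def2-TZVP//B3LYP-D3(BJ)/def2-SVP in the gas phase of the methoxycarbonyl member lies 10.1 kcal/mol below that of the cyclopropyl member.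

Next I look at each transition state. The methoxycarbonyl member has an endo, s-trans shape, with the reacting atoms in a ring of six. The cyclopropyl member has an endo shape, with the reacting atoms in a ring of six too. The changed group stands on C1. The bond to ask about is C6-C1, and then C7-O9. How far has each come? By bond order is meant the Wiberg bond order in the IAO basis, at B3LYP-D3(BJ)/def2-SVP. The two members are about the same in the C6-C1 distance, the C7-O9 distance, the mean share of their change in bond order that the two forming bonds have made and the synchronicity, all at the transition state. Within the methoxycarbonyl member, at the transition state of the methoxycarbonyl member, C6-C1 and C7-O9 are about equally far along. Along the path, the transition state is central in both members.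

I close the ring and ask where the step ends. The reaction energy in electronic energy between the separate, relaxed molecules of the two sides at ωB97M-V/def2-TZVP//B3LYP-D3(BJ)/def2-SVP in the gas phase for the cyclopropyl member, -25.5 kcal/mol, is higher than that for the methoxycarbonyl member, -33.5 kcal/mol.

One more look at the barriers, now on the geometry's own footing. The barrier in electronic energy above the separated molecules at B3LYP-D3(BJ)/def2-SVP in the gas phase for the methoxycarbonyl member, 13.0 kcal/mol, is lower than that for the cyclopropyl member, 24.4 kcal/mol.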